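Which bonds change when this open chain closes into a ring?

Start with what sits at the two ends of the chain in `C1COC([C:6]#[N+:5][N-:1][CH:2]=[CH2:9])O1>>C1COC([C:6]2=[N:5][N:1]=[CH:2][CH2:9]2)O1`: C6 carries a dioxolane ring, joined through the carbon between its two oxygens, and C9 is a methylene end with two hydrogens.

The step drawn here, read from left to right, is a 1,5-electrocyclisation of an N-vinyl nitrile imine.

Along the chain of the reactant, C6 is triple-bonded to N5, which bears a formal positive charge. N5 is singly bonded to N1, which bears a formal negative charge. N1 is singly bonded to C2, and C2, with its one hydrogen, is double-bonded to C9. The product has no formal charges and holds two five-membered rings joined by a single bond. The new bond is C6-C9, and it closes the ring of C6, N5, N1, C2 and C9. The drawing shows no connection between two atoms that is gone. C6-N5 is a triple bond on the left and a double bond on the right. N1-C2 rises to a double bond. C2-C9 drops to a single bond. In the product, C9 is a methylene group between the ring carbons C2 and C6.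

A reaction energy is the difference between the reactant and the product, each at its lowest located minimum; electronic energies in the gas phase are used throughout; the geometries come from B3LYP-D3(BJ)/def2-SVP and stay the same at both levels.

The reaction energy of this step is -39.8 kcal/mol at B3LYP/def2-SVP, -39.3 kcal/mol at B3LYP-D3(BJ)/def2-SVP; the shift is +0.5 kcal/mol.

In this class, with 133 steps counted, the same change of level shifts the reaction energy by -1.5 kcal/mol in the median, by -2.1 kcal/mol to -0.7 kcal/mol in eight of ten; among those counted, this step lies over that span.

With a further step of this class in hand, take 1.5 kcal/mol off the value at B3LYP/def2-SVP, and the result estimates its reaction energy at B3LYP-D3(BJ)/def2-SVP, give or take 0.8 kcal/mol (how far the span above reaches from its median); such a margin covers the move from one level to the other and says nothing of the error left at the second.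

For this step the rule yields -39.8 kcal/mol less 1.5 kcal/mol, that is -41.3 kcal/mol, where B3LYP-D3(BJ)/def2-SVP gives -39.3 kcal/mol; 2.0 kcal/mol apart, outside the margin. B3LYP-D3(BJ)/def2-SVP puts this step's reaction energy too high: on the same geometries ωB97M-V/def2-TZVP gives -51.3 kcal/mol.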